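Start with what sits on the atoms that react, in the reaction as drawn: `C1CC1/[CH:1]=[S+:9]/[O-:7].C[C:3]#[C:5]c1ccoc1>>C[C:3]1=[C:5](c2ccoc2)[C@@H:1](C2CC2)[S:9][O:7]1`. As drawn, from left to right, this step is a 1,3-dipolar cycloaddition of a sulfine (a thiocarbonyl oxide) to an alkyne.

On the sulfine `[O-:7]/[S+:9]=[CH:1]/C1CC1`, C1 carries one hydrogen and a cyclopropyl group, a three-membered carbon ring joined directly to C1. C1 is double-bonded to S9, and S9 is bonded to O7. S9 bears a positive formal charge and O7 a negative one, on neighbouring atoms. The reacting part of this molecule is the chain C1, S9, O7, with a carbon at one end and an oxygen at the other.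

The alkyne `C[C:3]#[C:5]c1ccoc1` has its triple bond between C3 and C5. C3 carries a methyl group. C5 carries a furan ring, five-membered, with four carbons and one oxygen, attached through a ring carbon that has no bond to the ring oxygen. The two alkyne carbons are therefore different, and the drawn product pairs them in one particular way.

Two bonds form in this step. C1-C5 joins the carbon end of the sulfine to the alkyne carbon that bears the furan, and O7-C3 joins the oxygen end to the alkyne carbon that bears the methyl group. C1-S9 drops to a single bond. C5-C3 is a triple bond in the alkyne and a double bond in the product. O7-S9 is drawn as a single bond on both sides of the arrow. No bond in the cyclopropyl or furan ring changes.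

New in the product `C[C:3]1=[C:5](c2ccoc2)[C@@H:1](C2CC2)[S:9][O:7]1` is a five-membered ring of three carbons, one sulfur and one oxygen, and it carries no formal charges. C1 is now a stereocentre, drawn as one configuration.

Gas phase, electronic energies, barriers from the separated molecules; the geometries come from B3LYP-D3(BJ)/def2-SVP. At B3LYP/def2-SVP this step's barrier is 23.5 kcal/mol, at B3LYP-D3(BJ)/def2-SVP 12.0 kcal/mol: a move by -11.5 kcal/mol. Over 511 steps of the class, computed alike, that change has a median of -8.9 kcal/mol; its middle eight tenths run from -10.6 kcal/mol to -6.8 kcal/mol: this step lies under the lower end of that span. The barrier at B3LYP/def2-SVP with the class's median added came within 2.1 kcal/mol of the barrier at B3LYP-D3(BJ)/def2-SVP in eight of ten or more of these steps: allow for as much on a next step of the class. Held against this step: the sum, 14.6 kcal/mol, lies 2.6 kcal/mol from the barrier at B3LYP-D3(BJ)/def2-SVP, 12.0 kcal/mol: outside the allowance. A basis as small as def2-SVP describes oxidised sulfur poorly. This step's barrier is better taken from ωB97M-V/def2-TZVP, which on the same geometries gives 22.0 kcal/mol.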